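Student: What happens to the bonds of this ring, and how high is the barrier?

Tutor: Start from the drawing, `COC(=O)C[C:3]1=[C:2](C(F)(F)F)[N:1](C)[C:6](=[O:7])[C:4]1=O>>COC(=O)C[C:3](/[C:2](C(F)(F)F)=[N:1]/C)=[C:4]=O.[C-:6]#[O+:7]`, and from the groups on and next to the labelled atoms: a methyl group stands on N1, a trifluoromethyl group on C2, and a methylene group carrying a methyl ester on C3. The step drawn here, read from left to right, is a loss of carbon monoxide from a pyrrole-2,3-dione to an imidoylketene.

In the reactant, N1, C2, C3, C4 and C6 make up a five-membered ring. C2 and C3 are joined by the one carbon-carbon double bond of that ring. C4 and C6 are neighbouring carbonyl carbons: C4 carries an oxygen atom without a label, and C6 carries O7. The ring neighbours of C6 are N1 and C4.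

Two ring bonds break, N1-C6 and C6-C4, and both of them end at C6. C6 and O7 make up the second product, carbon monoxide, in which C6-O7 is drawn as a triple bond, with a formal negative charge on C6 and a formal positive charge on O7. The four remaining ring atoms form an open chain. N1-C2 rises to a double bond, with the methyl group on N1 and the trifluoromethyl group on C2. C4-C3 rises to a double bond, so C4 now bears two double bonds, one to C3 and one to its oxygen, and C3 holds the side chain with the ester. C3-C2 drops to a single bond. The ester group and the trifluoromethyl group are drawn unchanged on both sides.

B3LYP-D3(BJ)/def2-SVP, gas phase, for energies, geometries and harmonic frequencies alike; in this class one molecule passes through the saddle point, and both barriers count from the reactant at its lowest located minimum. Added here is the change in zero-point energy, the energy that a molecule's vibrations keep even at absolute zero. A correction of -3.3 kcal/mol leads from 51.2 kcal/mol in electronic energy to 47.9 kcal/mol with zero-point energy. 176 reactions of the class are counted: their median correction is -3.5 kcal/mol, and four of five run from -3.7 kcal/mol to -3.2 kcal/mol. For a further reaction of the class: its electronic barrier less 3.5 kcal/mol, margin 0.3 kcal/mol: enough in at least four of five counted reactions. 51.2 kcal/mol less 3.5 kcal/mol leaves 47.7 kcal/mol; computed: 47.9 kcal/mol; the gap, 0.2 kcal/mol, lies inside the margin.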